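Which groups sit on the reacting atoms of `O=[C:2]1[O:1][C@@H:3]2[CH:6]=[CH:7][C@@:4]1(Cl)[C:11](Br)=[CH:8]2`? C4 carries a chlorine and is joined to C2, the carbonyl carbon of the lactone, to C7 and to C11. C11, next to C4, carries a bromine. C3 carries a hydrogen and the ring oxygen O1. The reaction as drawn is `O=[C:2]1[O:1][C@@H:3]2[CH:6]=[CH:7][C@@:4]1(Cl)[C:11](Br)=[CH:8]2>>O=[C:2]=[O:1].Cl[c:4]1[cH:7][cH:6][cH:3][cH:8][c:11]1Br`: C4-C2 breaks, C3-O1 breaks, carbon dioxide leaves and a benzene ring stays behind. The second member, `O=[C:2]1[O:1][C@H:3]2[CH:6]=[CH:7][C@:4]1(C(F)(F)F)[C:11](Br)=[CH:8]2`, has a trifluoromethyl group on C4 in place of the chlorine. The changed group stands on an atom that loses a bond.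

What should that do to the barrier? The forecaster reasoned that a trifluoromethyl group would need more room than a chlorine at this quaternary bridgehead. The forecaster thought that the trifluoromethyl reactant would sit nearer its transition state, where C4 would be opening toward planarity. The forecaster argued as well that a strongly withdrawing group would stabilize the electron density building on C4 as C4-C2 lengthened. The forecaster concluded that the trifluoromethyl member would have the lower barrier, and it guessed the size of the gap as well.

What follows is electronic energy at ωB97M-V/def2-TZVP on geometries from B3LYP-D3(BJ)/def2-SVP in the gas phase wherever nothing else is named, with each barrier counted from the reactant at its lowest located minimum. The blind forecast that the trifluoromethyl member would have the lower barrier does not hold: the barrier in electronic energy above the reactant at its lowest located minimum at ωB97M-V/def2-TZVP//B3LYP-D3(BJ)/def2-SVP in the gas phase for the trifluoromethyl member, 19.5 kcal/mol, is higher than that for the chloro member, 18.2 kcal/mol. On the margin between the members, the blind forecast of 2.0 kcal/mol for the gap by which the trifluoromethyl member would lie below the other, both barriers taken in electronic energy above the reactant at its lowest located minimum at ωB97M-V/def2-TZVP//B3LYP-D3(BJ)/def2-SVP in the gas phase, came out 3.3 kcal/mol too large. What separates the two members in the calculation? The barrier in electronic energy above the reactant at its lowest located minimum at ωB97M-V/def2-TZVP//B3LYP-D3(BJ)/def2-SVP in the gas phase of the trifluoromethyl member lies 1.3 kcal/mol above that of the chloro member.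

The next thing to know concerns the transition states. By bond order is meant the Wiberg bond order in the IAO basis, at B3LYP-D3(BJ)/def2-SVP. The group stands on C4. The bond to ask about next is C4-C2, and then C3-O1, at the other end of the bridge. The two members are about the same in the mean share of their change in bond order that the two breaking bonds have made, the share of its change in bond order that C4-C2 has made, the share of its change in bond order that C3-O1 has made and the synchronicity, all at the transition state. Inside one member, which of the two breaking bonds has come further? At the transition state of the trifluoromethyl member, C3-O1 is further along than C4-C2.

Where does the step end? The chloro member leaves `Clc1ccccc1Br` beside carbon dioxide, and the trifluoromethyl member leaves `FC(F)(F)c1ccccc1Br`. The reaction energy in electronic energy between the separate, relaxed molecules of the two sides at ωB97M-V/def2-TZVP//B3LYP-D3(BJ)/def2-SVP in the gas phase for the chloro member, -49.5 kcal/mol, is lower than that for the trifluoromethyl member, -47.7 kcal/mol.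

A sceptic still asks for a second set of energies, taken on the same geometries. The calculation also holds a barrier for the chloro member of 13.5 kcal/mol in electronic energy above the reactant at its lowest located minimum at B3LYP-D3(BJ)/def2-SVP in the gas phase. Beside it stands a barrier for the trifluoromethyl member of 14.5 kcal/mol in electronic energy above the reactant at its lowest located minimum at B3LYP-D3(BJ)/def2-SVP in the gas phase.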